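In `C[C@@H:1]1[C@H:9](C)[S:2]1(=O)=O` a three-membered ring joins C1, C9 and S2. Each ring carbon bears one methyl group and one hydrogen, and S2 carries two oxygens outside the ring. On the product side stand `C/[CH:1]=[CH:9]\C` and `O=[S:2]=O`. Reading from one side to the other, C1-S2 breaks and C9-S2 breaks, while C1-C9 rises to a double bond; the sulfur atom leaves with both of its oxygens.

The forecaster reasoned that the methyl groups would do no more than give slightly to the developing double bond. It reasoned that the oxygens on sulfur should weaken the two ring bonds to sulfur and dispose the ring to open. The forecaster pictured a saddle point reached only after much stretching of these bonds, and it thought that the emerging pi bond and the opening of the small ring would pay back part of the cost. For the reaction energy the forecaster argued that the loss of two single bonds to sulfur should be outweighed by the new pi bond, the vanished ring and a very stable triatomic product.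

A convention is needed for the energies: what follows is electronic energy at ωB97M-V/def2-TZVP on geometries from B3LYP-D3(BJ)/def2-SVP in the gas phase wherever nothing else is named, with each barrier counted from the reactant at its lowest located minimum. For the climb to the saddle point the calculation gives a 28.7 kcal/mol barrier in electronic energy above the reactant at its lowest located minimum at ωB97M-V/def2-TZVP//B3LYP-D3(BJ)/def2-SVP in the gas phase. The blind forecast of 33.0 kcal/mol for the barrier in electronic energy above the reactant at its lowest located minimum at ωB97M-V/def2-TZVP//B3LYP-D3(BJ)/def2-SVP in the gas phase came out 4.3 kcal/mol too high. Across the whole step the two sides are separated by a reaction energy of -15.3 kcal/mol in electronic energy between the separate, relaxed molecules of the two sides at ωB97M-V/def2-TZVP//B3LYP-D3(BJ)/def2-SVP in the gas phase. On this second quantity, the blind forecast of -18.0 kcal/mol for the reaction energy in electronic energy between the separate, relaxed molecules of the two sides at ωB97M-V/def2-TZVP//B3LYP-D3(BJ)/def2-SVP in the gas phase came out 2.7 kcal/mol too low.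

The same saddle point carries several numbers once the level is changed: keeping the structures of the saddle point and of the minima on both sides as B3LYP-D3(BJ)/def2-SVP gave them, the barrier in electronic energy above the reactant at its lowest located minimum in the gas phase is 20.1 kcal/mol at B3LYP-D3(BJ)/def2-SVP, 24.1 kcal/mol at M06-2X/6-311+G(d,p), 28.6 kcal/mol at ωB97X-D/def2-TZVP and 28.7 kcal/mol at ωB97M-V/def2-TZVP. Taking the geometry's own level as the reference, set against B3LYP-D3(BJ)/def2-SVP, M06-2X/6-311+G(d,p)//B3LYP-D3(BJ)/def2-SVP raises the barrier, counted from the reactant at its lowest located minimum, by 4.0 kcal/mol, both in electronic energy in the gas phase. For the next functional in the row, set against B3LYP-D3(BJ)/def2-SVP, ωB97X-D/def2-TZVP//B3LYP-D3(BJ)/def2-SVP raises the barrier, counted from the reactant at its lowest located minimum, by 8.5 kcal/mol, both in electronic energy in the gas phase.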